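Which bonds have to be made and which broken in `N=[C:9]=[NH:2].[O:8]=[CH:1][OH:7]>>N=[C:9]([NH2:2])[O:8][CH:1]=[O:7]`?

N2-H7 and C9-O8 have to be made, and O7-H7 has to be broken. As drawn, from left to right, this step is an addition of a carboxylic acid to a carbodiimide over a ring of six, giving the O-acylisourea.

On the left stand two molecules. `N=[C:9]=[NH:2]` is the parent carbodiimide: C9 is its central carbon, doubly bonded to N2 and to a second, unlabelled nitrogen, and each nitrogen carries one hydrogen. `[O:8]=[CH:1][OH:7]` is formic acid: C1 bears one hydrogen, the carbonyl oxygen O8 and the hydroxyl oxygen O7, which holds H7. On the right stands one molecule, `N=[C:9]([NH2:2])[O:8][CH:1]=[O:7]`. H7 passes from O7 to N2, which then carries two hydrogens as an amino group. C9 bears this amino group, the unlabelled imino nitrogen and O8, and O8 links C9 to C1. N2-C9 drops to a single bond, O8-C1 drops to a single bond, and C1-O7 rises to a double bond, which gives a formyl group of C1, its hydrogen and O7.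

The geometries come from B3LYP-D3(BJ)/def2-SVP and stay the same at both levels; all energies are electronic energies in the gas phase; by reaction energy is meant the difference between the separate, relaxed molecules of the two sides. This step's reaction energy is -19.8 kcal/mol at B3LYP-D3(BJ)/def2-SVP and -13.7 kcal/mol at B3LYP-D3(BJ)/def2-TZVP: the reaction energy shifts by +6.1 kcal/mol. Among the 49 steps counted for this class, the same change of level shifts the reaction energy by +6.5 kcal/mol in the median, by +6.1 kcal/mol to +7.3 kcal/mol in eight of ten; this step, one of those counted, lies at the lower end of that span. For a further step in this class, its reaction energy at B3LYP-D3(BJ)/def2-SVP plus 6.5 kcal/mol stands for the one at B3LYP-D3(BJ)/def2-TZVP; 0.8 kcal/mol is the margin, as far as that span reaches from the median; the margin is on the shift between the two levels alone, not on how accurate either level is. On this step: -19.8 kcal/mol plus 6.5 kcal/mol gives -13.3 kcal/mol; the value computed at B3LYP-D3(BJ)/def2-TZVP is -13.7 kcal/mol, 0.4 kcal/mol away, inside the margin.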